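The bonds that have to be made and broken are named by the labelled atoms of the reaction `CC[N:9]=[N+:5]=[N-:7].C[C:6]([N+](=O)[O-])=[CH2:3]>>CC[N:9]1[N:5]=[N:7][C@@:6](C)([N+](=O)[O-])[CH2:3]1`. The step drawn here, read from left to right, is a 1,3-dipolar cycloaddition of an azide to an alkene. Two bonds form, N9-C3 and N7-C6, and no bond is drawn as breaking outright. The azide `CC[N:9]=[N+:5]=[N-:7]` is ethyl azide, a chain of three nitrogen atoms. N9 carries the ethyl group and is doubly bonded to N5; N5 bears the formal positive charge and is doubly bonded to N7; N7 is the bare end of the chain and bears the formal negative charge. The alkene `[CH2:3]=[C:6](C)[N+](=O)[O-]` is a propene with a nitro group on C6. C3 is its methylene end, with two hydrogen atoms, and is doubly bonded to C6. C6 carries no hydrogen: its other two substituents are the methyl group and the nitro group, joined through the nitro nitrogen. The pairing as drawn puts the ethyl-bearing N9 on the methylene carbon C3 and the bare end N7 on the substituted carbon C6. N9-N5 drops to a single bond, and C3-C6 drops to a single bond. N5-N7 is drawn as a double bond on both sides of the arrow. The product `CC[N:9]1[CH2:3][C@:6](C)([N+](=O)[O-])[N:7]=[N:5]1` holds a new five-membered ring of three nitrogen atoms and two carbon atoms, and the formal charges on N5 and N7 are gone. N9 now bears the ethyl group, C3 and N5, and C6 now bears N7, C3, the methyl group and the nitro group, with its configuration drawn as one stereocentre. Both barriers are electronic energies in the gas phase, counted from the separated molecules, on geometries from B3LYP-D3(BJ)/def2-SVP. -1.7 kcal/mol: by so much this step's barrier moves from M06-2X/def2-TZVP, 16.2 kcal/mol, to ωB97M-V/def2-TZVP, 14.5 kcal/mol. Among the 443 steps of its class computed alike the median move is -2.4 kcal/mol; between -2.7 kcal/mol and -1.9 kcal/mol lie eight of ten: this step lies over the upper end of that span. What to allow for on a next step of this class computed alike: 0.5 kcal/mol around the barrier at M06-2X/def2-TZVP with the class's median added, as in eight of ten or more of these steps. For this step the sum did not come within the allowance: 13.8 kcal/mol, 0.7 kcal/mol from its barrier at ωB97M-V/def2-TZVP.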